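`O=[S@:2]1[CH2:6][C:7](c2cccc(C(F)(F)F)c2)=[CH:3][CH2:4][O:1]1`

Two methylene groups carry the reacting heteroatoms in the structures as drawn: C6 is bonded to the sulfur S2 and C4 to the oxygen O1 in `O=[S@:2]1[CH2:6][C:7](c2cccc(C(F)(F)F)c2)=[CH:3][CH2:4][O:1]1>>O=[S:2]=[O:1].FC(F)(F)c1cccc([C:7](=[CH2:6])[CH:3]=[CH2:4])c1`. As drawn, from left to right, this step is a retro-hetero-Diels-Alder loss of sulfur dioxide from a sultine to a diene. The sultine `O=[S@:2]1[CH2:6][C:7](c2cccc(C(F)(F)F)c2)=[CH:3][CH2:4][O:1]1` is a single six-membered ring in which S2 and O1 are bonded to each other and a carbon-carbon double bond joins C7 and C3. S2 also bears an exocyclic oxygen, and it is drawn as a stereocentre. C7 carries a phenyl ring with a trifluoromethyl group in the meta position, and C3 carries one hydrogen. The product side holds two molecules. One is sulfur dioxide, `O=[S:2]=[O:1]`, which contains S2, O1 and the former exocyclic oxygen, and which has no stereocentre at S2. The other is the diene `[CH2:4]=[CH:3][C:7](=[CH2:6])c1cccc(C(F)(F)F)c1`, with C6 and C4 as its two methylene ends and with the substituted phenyl ring on the inner carbon C7. Two bonds break: C6-S2 and C4-O1. No pair of atoms that is unbonded in the sultine becomes bonded on the product side. C6-C7 rises to a double bond, and C3-C4 rises to a double bond. C7-C3 drops to a single bond, and O1-S2 rises to a double bond. Both reaction energies are differences between the separate, relaxed molecules of the two sides, product side less reactant side; throughout this class one molecule becomes two; geometries, harmonic frequencies and energies are all computed at B3LYP-D3(BJ)/def2-SVP in the gas phase; 298.15 K, every species an ideal gas at 1 atm. This step's reaction energy is 16.1 kcal/mol in electronic energy and -0.2 kcal/mol in free energy: a correction of -16.3 kcal/mol. -13.9 kcal/mol is the entropy term by itself: splitting one molecule into two trades vibration for translation and rotation; the remaining -2.4 kcal/mol of the correction comes from zero-point energy and thermal enthalpy. Across all classes, over 8,144 computed steps in which one molecule becomes two (none larger than 24 non-hydrogen atoms), the corrections centre on a median of -15.1 kcal/mol, with four in five between -17.1 kcal/mol and -13.3 kcal/mol; without a class to go by, the estimate is the electronic reaction energy less 15.1 kcal/mol, give or take 2.0 kcal/mol. That margin comes from the steps counted, most of which lose a small molecule, and does not hold for every class: many steps that split a molecule take off about 18 kcal/mol. Set apart as this class, 326 counted steps show a median correction of -16.3 kcal/mol, with -17.0 kcal/mol to -15.7 kcal/mol for four in five; this step lies inside that range. The reaction energy in free energy of a further step of this class is estimated by its electronic reaction energy less 16.3 kcal/mol, the margin being 0.7 kcal/mol, as far as that range reaches from the median; the margins told here describe the correction's spread, not the reaction energy's accuracy. The coarser rule, worked on this step, gives 1.0 kcal/mol where the calculation has -0.2 kcal/mol: 1.2 kcal/mol apart, inside the coarser rule's margin of 2.0 kcal/mol. With the class's median, 16.1 kcal/mol less 16.3 kcal/mol, the estimate for this step, -0.2 kcal/mol, meets the computed value to the tenth; here the class's rule comes nearer. Oxidised sulfur needs a larger basis than def2-SVP. B3LYP-D3(BJ)/def2-SVP puts this step's electronic reaction energy too high: on the same geometries ωB97M-V/def2-TZVP gives +9.8 kcal/mol.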